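Notes to self on one step: `FC(F)(F)[C:1]([CH:6]=[C:3]=[O:9])=[O:8].Fc1ccc([C:2]#[CH:10])cc1>>Fc1ccc(-[c:2]2[o:8][c:1](C(F)(F)F)[cH:6][c:3](=[O:9])[cH:10]2)cc1`.

At first sight the forecaster thought that the central ketene carbon C3 should be the most electrophilic site in the chain from O8 to C3. The step drawn here, read from left to right, is a [4+2] cycloaddition of an alpha-oxoketene with an alkyne to a 4H-pyran-4-one. Partner A is `[O:9]=[C:3]=[CH:6][C:1](=[O:8])C(F)(F)F`, which bears C1, C3, C6, O8 and O9, and partner B is `[CH:10]#[C:2]c1ccc(F)cc1`, which bears C2 and C10.

Reading the drawing: C1 bears the trifluoromethyl group and the carbonyl oxygen O8, C6 links C1 to C3, and C3 carries O9. In the alkyne, C2 bears the para-fluorophenyl ring and C10 is the terminal carbon. Two bonds form, O8-C2 and C3-C10. In the drawn product C1-C6 rises to a double bond, O8-C1 drops to a single bond, C6-C3 drops to a single bond, and C2-C10 drops from a triple to a double bond. That product holds a six-membered ring with one oxygen in it.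

Back to the forecast. The forecaster reasoned that the trifluoromethyl group on C1 should withdraw further density and lower the acceptor orbital of the chain. The forecaster argued that C10 should be the nucleophilic end of the alkyne, because bonding there would leave positive character on C2 that the aryl ring could stabilise. It concluded that C3-C10 should be well advanced at the transition state, and that O8-C2 should still be long. The forecaster judged alkynes to be reluctant partners in ring closures of this sort, and it thought this terminal one lacked an activating group. It reasoned that the electron-poor ketene should offset this in part. The step should be strongly exothermic, and the forecaster reasoned that this should push the transition state toward the reactant side. The forecaster concluded that the transition state should be early. The forecaster guessed a figure for the barrier and one for each forming bond.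

Now the calculation, geometry to begin with. The optimised saddle point has C3-C10 measuring 1.91 Å at the transition state. The forecast of 2.08 Å for C3-C10 was 0.17 Å too long. The oxygen side of the ring closure shows O8-C2 measuring 2.89 Å. The forecast of 2.60 Å for O8-C2 was 0.29 Å too short. For scale, I note C3-C10 measuring 1.47 Å at the product end of the path and O8-C2 measuring 1.36 Å.

Next, how far the bonding has come. By bond order is meant the Wiberg bond order in the IAO basis, by charge the IAO charge, at B3LYP-D3(BJ)/def2-SVP. The two new contacts carry a C3-C10 bond order of 0.42 at the transition state and an O8-C2 bond order of 0.00. Along the old chain the same structure has a C1-C6 bond order of 1.21, an O8-C1 bond order of 1.69 and a C6-C3 bond order of 1.41. C3-C10 has made 39% of its change in bond order, and O8-C2 has made 0% of its change in bond order. The two forming bonds have made 20% of their change in bond order on average. As for the look of this saddle point, the blind forecast that the transition state would be early holds: this is an early transition state.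

Then the electrons. Across the two molecules, partner B has given up 0.35 e of charge at the transition state, and partner A has taken up 0.35 e of charge at the transition state. On the orbital side, the gap from the HOMO of partner A to the LUMO of partner B at B3LYP-D3(BJ)/def2-SVP, 6.8 eV, is larger than the gap from the HOMO of partner B to the LUMO of partner A at B3LYP-D3(BJ)/def2-SVP, 4.3 eV.

Energies last. Barriers are counted from the separated molecules; unless something else is named they are given in electronic energy, in the gas phase, at ωB97M-V/def2-TZVP//B3LYP-D3(BJ)/def2-SVP. The split into distortion and interaction comes at the geometry level: the 22.1 kcal/mol of electronic energy to distort partner A, the 5.3 kcal/mol of electronic energy to distort partner B and the electronic interaction energy of -21.2 kcal/mol between them add up to the barrier of 6.2 kcal/mol in electronic energy above the separated molecules at B3LYP-D3(BJ)/def2-SVP in the gas phase. Going from the gas phase to the SMD (solvation model based on density) continuum model of acetonitrile at B3LYP-D3(BJ)/def2-SVP, in electronic energy, moves the barrier, counted from the separated molecules, by 0.3 kcal/mol, which counts as about the same. Over the whole step the calculation gives a reaction energy in electronic energy between the separate, relaxed molecules of the two sides at ωB97M-V/def2-TZVP//B3LYP-D3(BJ)/def2-SVP in the gas phase that comes to -57.6 kcal/mol. And the climb itself: keeping the structures of the saddle point and of the minima on both sides as B3LYP-D3(BJ)/def2-SVP gave them, the barrier in electronic energy above the separated molecules in the gas phase is 6.2 kcal/mol at B3LYP-D3(BJ)/def2-SVP, 14.2 kcal/mol at M06-2X/def2-TZVP, 12.3 kcal/mol at ωB97X-D/6-311+G(d,p), 11.4 kcal/mol at ωB97X-D/def2-SVP and 14.1 kcal/mol at ωB97M-V/def2-TZVP. The blind forecast of 21.0 kcal/mol for the barrier in electronic energy above the separated molecules at ωB97M-V/def2-TZVP//B3LYP-D3(BJ)/def2-SVP in the gas phase was 6.9 kcal/mol too high.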